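Groups at the reacting atoms, read straight off the drawing: `C[C:9](=O)[N:8](C)/[CH:5]=[N:1]/c1cccc([N+](=O)[O-])c1>>C[C:9](=O)[N:1](c1cccc([N+](=O)[O-])c1)/[CH:5]=[N:8]/C`. As drawn, from left to right, this step is a 1,3-shift of an acyl group between the two nitrogens of an amidine. N8 has three partners: a methyl group, the methine carbon C5, and the acetyl group through its carbonyl carbon C9. Besides N8, C9 has its carbonyl oxygen and a methyl group. C5 bears one hydrogen and sits between the two nitrogens, single-bonded to N8 and double-bonded to N1. N1 has one further partner, a phenyl ring, and that ring carries a nitro group meta to N1. Neither nitrogen has a hydrogen on it. Reading along the chain, the reacting atoms run C9, N8, C5, N1, with C9 and N1 at the two ends. C9 passes from N8 to N1: C9-N8 breaks and C9-N1 forms. In the same step, N8-C5 rises to a double bond and C5-N1 drops to a single bond. In the product, the acylated nitrogen is N1, with the phenyl ring, C5 and C9 as its partners, and the doubly bonded nitrogen is N8, with its methyl group and C5 as partners. Reactant and product are isomers, with the same atoms on both sides of the arrow. Every barrier is taken from the reactant at its lowest located minimum; barriers are told in electronic energy, at B3LYP-D3(BJ)/def2-SVP; the geometries are those optimised in the gas phase, and a solvent model enters by single-point energies on them. For this step the calculation gives a barrier of 39.0 kcal/mol in the gas phase and of 38.6 kcal/mol in a conductor-like polarizable continuum model of toluene: the change of medium shifts the barrier by -0.4 kcal/mol. Among the steps counted for the class, 86 in all, the same change of medium shifts the barrier by -1.1 kcal/mol in the median, and by -2.0 kcal/mol to -0.4 kcal/mol in eight of ten; this step is one of the counted; it lies at the upper edge of that span. Where a further step of this class comes in, the estimate of the barrier in the conductor-like model of toluene is the value in the gas phase less 1.1 kcal/mol, plus or minus 0.9 kcal/mol, the span's greatest distance from the median; the margin speaks of the shift alone and leaves open whether the continuum model is right; the margin of this class is larger than half of its median shift (0.9 kcal/mol against 1.1 kcal/mol): in eight of ten counted steps the barrier shifts the same way, by -2.0 kcal/mol at one end and -0.4 kcal/mol at the other. For the step at hand, 39.0 kcal/mol less 1.1 kcal/mol gives 37.9 kcal/mol, and the calculation in the conductor-like model of toluene has 38.6 kcal/mol, a distance of 0.7 kcal/mol, inside the margin; had nothing been taken off, only 0.4 kcal/mol would lie between the two: this step is served better without the rule.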